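`CC(=O)[N-:5][N+:4](C)=[CH2:9].C1CC1[CH:6]=[CH2:1]>>CC(=O)[N:5]1[N:4](C)[CH2:9][CH2:1][C@@H:6]1C1CC1`

`CC(=O)[N-:5][N+:4](C)=[CH2:9].COC[CH:6]=[CH2:1]>>COC[C@H:6]1[N:5](C(C)=O)[N:4](C)[CH2:9][CH2:1]1`

The two reactions shown share their class: either one, taken from left to right as drawn, is a 1,3-dipolar cycloaddition of an azomethine imine to an alkene.

The cyclopropyl member and the methoxymethyl member start from one and the same dipole on the left-hand side. In it, N5 bears an acetyl group and a formal negative charge, while N4 bears a methyl group and a formal positive charge and is double-bonded to the methylene carbon C9. The second molecule on the left-hand side of each member is a terminal alkene: C1 is its methylene end, and C6 carries the one group that differs. The right-hand side of each member is a single neutral molecule built on a five-membered ring. That ring runs through N5, N4, C9, C1 and C6. Two bonds are new on the right-hand side: C9-C1 forms, and N5-C6 forms. Of the drawn double bonds, C9-N4 drops to a single bond, and C1-C6 drops to a single bond. The changed group is cyclopropyl in the cyclopropyl member and methoxymethyl in the methoxymethyl member. On each side it sits directly on C6, an atom whose bonds change: an alkene carbon on the left-hand side, a ring carbon bonded to N5 and C1 on the right-hand side. In the methoxymethyl member, a methylene carbon links the oxygen to C6.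

The four reaction energies are electronic energies, computed for the gas phase; for both members the reaction energy is taken between the separate, relaxed molecules of the two sides, right-hand side less left-hand side; two reaction energies within 1.0 kcal/mol of each other are too close to call; otherwise the more negative one is named as the lower; the structures of reactants and products were optimised once, at B3LYP-D3(BJ)/def2-SVP, and both levels use them.

At B3LYP/def2-SVP, -40.0 kcal/mol is computed as the reaction energy of the cyclopropyl member, -43.9 kcal/mol as that of the methoxymethyl member, so that the methoxymethyl member lies 3.9 kcal/mol lower.

For the reaction energy at B3LYP-D3(BJ)/def2-SVP the calculation returns -48.9 kcal/mol for the cyclopropyl member and -52.7 kcal/mol for the methoxymethyl member; the methoxymethyl member's reaction energy is the lower of the two, by 3.8 kcal/mol.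

Run the methoxymethyl member's reaction forwards and the cyclopropyl member's backwards, on paper: the energy of that exchange is the methoxymethyl member's reaction energy less the cyclopropyl member's.

As the level changes, the cyclopropyl member's reaction energy shifts by -8.9 kcal/mol, the methoxymethyl member's by -8.8 kcal/mol; that takes the difference from -3.9 kcal/mol to -3.8 kcal/mol: a change of 0.1 kcal/mol.

In this class, where 288 pairs of 303 reactions are counted, one reaction energy shifts by 8.4 kcal/mol and a pair's difference by 0.7 kcal/mol (median sizes); in eight pairs out of ten the difference changes by 1.4 kcal/mol at most; of 199 pairs with a lower member at B3LYP/def2-SVP, that member is still the lower at B3LYP-D3(BJ)/def2-SVP in 174, the other one in 2, and the call is too close in 23; the pairs counted for the class include this pair.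

Looking ahead to the next pair of this class, no correction is applied: the difference at B3LYP/def2-SVP is taken over at B3LYP-D3(BJ)/def2-SVP, and eight times out of ten that misses by 1.4 kcal/mol or less; of the 199 ranked pairs the ranking survives in 174; a difference changes by 0.7 kcal/mol in the median, a reaction energy on its own shifts by 8.4 kcal/mol: at least twice as much; the accuracy of either level is not what these counts test.

Held against that rule, this pair's difference changes by 0.1 kcal/mol, within the rule's 1.4 kcal/mol; the ranking is the same both times: the methoxymethyl member lies lower at B3LYP/def2-SVP and at B3LYP-D3(BJ)/def2-SVP.

How often such an estimate holds was counted on some computed cases of the class; for further cases it may hold less often.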